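In the reaction `CC/[CH:4]=[CH:6]/[C+](C(F)(F)F)[CH:7]=[CH2:2]>>CC[C@H:4]1[CH2:2][CH+:7]C(C(F)(F)F)=[CH:6]1`, an ethyl group sits on C4, and C2 is an unsubstituted methylene end. A trifluoromethyl group sits on the unlabelled carbon between C6 and C7, the carbon that bears the formal positive charge in the reactant. C6 and C7 each carry one hydrogen, and C4 carries one hydrogen beside its ethyl group. The step drawn here, read from left to right, is a 4 pi electrocyclic ring closure of a pentadienyl cation. The reactant, `[CH2:2]=[CH:7][C+](/[CH:6]=[CH:4]/CC)C(F)(F)F`, is an open chain of five carbon atoms that runs from C4 through C6, the central carbon and C7 to C2. Two double bonds flank the cationic centre: one joins C4 and C6 and is drawn with the ethyl group and the central carbon on opposite sides, and the other joins C7 and C2. The two ends of that chain, C4 and C2, are the atoms that meet. One new bond forms in this step, C2-C4, and it closes the ring. C2-C7 drops to a single bond, and C6-C4 drops to a single bond. The product, `CC[C@@H:4]1[CH:6]=C(C(F)(F)F)[CH+:7][CH2:2]1`, holds a ring of five carbon atoms with an ethyl group and a trifluoromethyl group as its substituents. In that product C2 is a ring methylene group bonded to C4 and C7, and C4 is a stereocentre that bears the ethyl group, one hydrogen, C2 and C6. The drawn double bond of the product joins C6 to the carbon with the trifluoromethyl group, and the formal positive charge stands on C7, next to that same carbon. The trifluoromethyl group sits on the cationic carbon in the reactant and on a ring alkene carbon beside the cationic carbon in the product. No bond to the ethyl group or to the trifluoromethyl group changes, and both groups stay on the atoms that carry them in the reactant. The product is an isomer of the reactant and, like it, a cation. How far a bond has come means the share that it has made of its change in Wiberg bond order between the path's two ends; energies are electronic, at B3LYP-D3(BJ)/def2-SVP, in the gas phase, counted from the minimum at the reactant end of the path. 7.2 kcal/mol is the barrier, -12.7 kcal/mol the reaction energy. The saddle point has C2-C4 at 2.19 Å (bond order 0.38). At the saddle point the forming bond has come 33% of its way; its class, 180 steps computed alike, has a median of 29%, with eight of ten from 21% to 43%: this step lies inside that span. Cut in two at their median reaction energy, -21.1 kcal/mol, these steps part so: the more downhill half has its saddle points at a median of 25%, the other half at 38%: in this class the bonds have come less far at the saddle points of the more downhill steps; this step is of the less downhill half. Three classes computed alike, in the order of their median reaction energies, each with that median and with the median of how far the bonds have come at its saddle points: 177 steps of the kind an epoxidation of an alkene by a peracid (the Prilezhaev reaction): -53.6 kcal/mol, 27%; this step's own class, 180 steps: -21.1 kcal/mol, 29%; 167 steps of the kind a [2+2] cycloreversion of a beta-lactone to a ketene and a carbonyl compound: +25.3 kcal/mol, 62%. Eight of ten or more of the steps of this step's class keep within 14 points of its median; allow for as much on a next step of the class; less far the more downhill that next step is.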